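`CC(C)(C)O[C:8]1=[CH:3][C:1](=O)[C@@H:9]1C#N`

A: Start with what sits on the ring as drawn. C8 carries the tert-butoxy group through an oxygen atom. C9, next to it, carries the cyano group and one hydrogen. C1 carries the carbonyl oxygen, and C3, between C1 and C8, carries a hydrogen.

B: So the reactant is a four-membered ring. The double bond lies between C3 and C8, and C9 is the one saturated ring carbon. What is the step?

A: Here it is, with the labels: `CC(C)(C)O[C:8]1=[CH:3][C:1](=O)[C@@H:9]1C#N>>CC(C)(C)O/[C:8]([CH:3]=[C:1]=O)=[CH:9]\C#N`. The step drawn here, read from left to right, is an electrocyclic ring opening of a cyclobutenone to a vinylketene.

B: Read the bonds off the two sides for me.

A: C1-C9 breaks. C1-C3 rises to a double bond, and C1 ends up as the ketene carbon. C8-C9 rises to a double bond, and C3-C8 drops to a single bond. On the right no ring remains. The tert-butoxy group stays on C8 and the cyano group stays on C9.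

B: What would one expect from these structures alone, with no calculation at hand?

A: The forecaster reasoned that the tert-butoxy group on C8 would stabilise the electron-poor ketene end. It argued that the cyano group on C9 would pull electron density from the breaking bond and spread the negative character developing at C9. The forecaster concluded that both effects should lower the barrier below that of the unsubstituted cyclobutenone.

B: And what would the transition state look like, on that reasoning?

A: The transition state should resemble the reactant. The forecaster pictured C1-C9 as only partly stretched and the ring as largely intact, and it judged the position early. The forecaster expected one concerted stretch and twist. There should be no intermediate, and the path should run in one stage through a single transition state.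

B: Then to the calculation. How are its energies counted?

A: Barriers are counted from the minimum at the reactant end of the path; unless something else is named they are given in electronic energy, in the gas phase, at B3LYP-D3(BJ)/def2-SVP. The bond orders are of Wiberg's kind, in the IAO basis.

B: Take C1-C9, the bond that breaks. What are its length and bond order on the climb?

A: 51% into the stretch of the path in which the bonds change, the electronic energy at B3LYP-D3(BJ)/def2-SVP in the gas phase stands at 15.8 kcal/mol above the minimum at the reactant end of the path; C1-C9 is 2.07 Å long (bond order 0.46).

B: Where along the stretch does that bond reach the midpoint of its change?

A: C1-C9 reaches half of its change at 53% of the stretch of the path in which the bonds change.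

B: And the transition state, where does it lie?

A: The transition state lies at 61% of that stretch. The blind forecast that the transition state would be early does not hold: judged by how far the bond changes have come, the transition state is late.

B: How high is it?

A: The calculation gives a barrier of 16.5 kcal/mol in electronic energy above the minimum at the reactant end of the path at B3LYP-D3(BJ)/def2-SVP in the gas phase. Beside it comes a barrier of 20.6 kcal/mol in electronic energy above the minimum at the reactant end of the path at ωB97M-V/def2-TZVP//B3LYP-D3(BJ)/def2-SVP in the gas phase. The blind forecast of 25.0 kcal/mol for the barrier in electronic energy above the minimum at the reactant end of the path at B3LYP-D3(BJ)/def2-SVP in the gas phase came out 8.5 kcal/mol too high.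

B: How many stages does the path have?

A: The blind forecast that the path would run in one stage holds: the path runs in one stage.

B: Now the far side of the saddle point. What length and bond order does C1-C9 have there?

A: 76% into the stretch of the path in which the bonds change, the electronic energy at B3LYP-D3(BJ)/def2-SVP in the gas phase stands at 14.8 kcal/mol above the minimum at the reactant end of the path; C1-C9 is 2.31 Å long (bond order 0.21). The point at 76% of that stretch is not the path's end: its energy stands 15.8 kcal/mol above the minimum at the product end of the path. The step has a reaction energy in electronic energy between the minima at the two ends of the path at B3LYP-D3(BJ)/def2-SVP in the gas phase that comes to -1.0 kcal/mol. With the geometries unchanged, a better level, ωB97M-V/def2-TZVP, gives this step a reaction energy of +2.0 kcal/mol. Whether the step is uphill or downhill therefore depends on the level.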